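`C[C:9]([N+](=O)[O-])=[CH2:10].Fc1c(F)c(F)c([C:4](=[O:6])[O:3][OH:2])c(F)c1F`

Let us stand at the board and read the two structures as drawn. In the alkene, C9 carries a nitro group and a methyl group, and it is joined by a double bond to C10, a methylene end. In the peracid, C4 carries a pentafluorophenyl ring and a carbonyl oxygen, O6; it is joined to O3, which is joined to O2, and O2 holds H2. We write the whole step out: `C[C:9]([N+](=O)[O-])=[CH2:10].Fc1c(F)c(F)c([C:4](=[O:6])[O:3][OH:2])c(F)c1F>>C[C@:9]1([N+](=O)[O-])[CH2:10][O:2]1.Fc1c(F)c(F)c([C:4]([OH:6])=[O:3])c(F)c1F`.

The step drawn here, read from left to right, is an epoxidation of an alkene by a peracid (the Prilezhaev reaction).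

Now we read across the arrow. On the right, O2 is bonded to both carbons of the alkene, so C10-O2 forms and C9-O2 forms, and the ring of `C[C@:9]1([N+](=O)[O-])[CH2:10][O:2]1` closes. On the other side, O2-O3 breaks and O2-H2 breaks, H2-O6 forms, and what stands there is the acid `[O:3]=[C:4]([OH:6])c1c(F)c(F)c(F)c(F)c1F`. In the drawing, C10-C9 drops to a single bond, C4-O6 drops to a single bond, and O3-C4 rises to a double bond. What the drawing leaves open is how all this runs along the path.

We need heights and bond changes for that, and energies are given in electronic energy at B3LYP-D3(BJ)/def2-SVP in the gas phase, unless something else is named, and a barrier is counted from the complex of the two partners. Bond orders are Wiberg bond orders in the IAO basis.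

Where on the path does the transition state lie? The transition state comes at 39% of the stretch of the path in which the bonds change. We stay at that place and look at O2 and the atoms around it, C9, C10, O3 and H2, and then at O6. 39% into the stretch of the path in which the bonds change, the electronic energy at B3LYP-D3(BJ)/def2-SVP in the gas phase stands at 23.6 kcal/mol above the complex of the two partners; C10-O2 is 1.94 Å long (bond order 0.39), C9-O2 is 2.12 Å long (0.27), H2-O6 is 1.60 Å long (0.17), O2-H2 is 1.02 Å long (0.70), O2-O3 is 1.84 Å long (0.51).

How high does this saddle point stand? The calculation gives a barrier in electronic energy above the complex of the two partners at B3LYP-D3(BJ)/def2-SVP in the gas phase that comes to 23.6 kcal/mol, and right beside it stands a barrier in electronic energy above the complex of the two partners at ωB97M-V/def2-TZVP//B3LYP-D3(BJ)/def2-SVP in the gas phase that comes to 31.7 kcal/mol.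

How far have the bond changes come at this saddle point? Judged by how far the bond changes have come at the transition state, 29% on average (under 40% early, over 60% late), the transition state is early; the per cent of the stretch says where it lies on the way, which is another measure.

How does O2-O3 stand there against the two bonds at H2? At the transition state, O2-O3 is further along than O2-H2, and at the transition state, O2-O3 is further along than H2-O6.

Do the bonds change together or one after the other? Along the path O2-H2 lags behind O2-O3, and along the path C10-O2 changes before O2-H2. Along the path H2-O6 and O2-H2 change together. The path has a single stage.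

We move on along the path and watch H2, which O2 holds on the left of the arrow and O6 on the right. 74% into the stretch of the path in which the bonds change, the electronic energy at B3LYP-D3(BJ)/def2-SVP in the gas phase stands at 5.9 kcal/mol above the complex of the two partners; C10-O2 is 1.56 Å long (bond order 0.83), C9-O2 is 1.82 Å long (0.62), H2-O6 is 1.37 Å long (0.38), O2-H2 is 1.19 Å long (0.48), O2-O3 is 2.17 Å long (0.11).

The point at 74% of that stretch is not the path's end: its energy stands 60.6 kcal/mol above the minimum at the product end of the path. The whole step comes out with a reaction energy of -54.7 kcal/mol in electronic energy between the minima at the two ends of the path at B3LYP-D3(BJ)/def2-SVP in the gas phase.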